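`C[C:8](=[O:6])[C:3](c1ccccn1)=[C:9]=[O:2].C1C[C:5](=[O:7])C1`

Off the drawing: the oxoketene carries a methyl group on the ketone carbon C8 and a pyridyl ring on C3, joined through the ring carbon next to nitrogen, and cyclobutanone has two ring methylenes directly on its carbonyl carbon C5. The reaction as drawn: `C[C:8](=[O:6])[C:3](c1ccccn1)=[C:9]=[O:2].C1C[C:5](=[O:7])C1>>C[C:8]1=[C:3](c2ccccn2)[C:9](=[O:2])[O:7][C:5]2(CCC2)[O:6]1`. As drawn, from left to right, this step is a [4+2] cycloaddition of an alpha-oxoketene with a carbonyl compound to a 1,3-dioxin-4-one.

Reading the oxoketene atom by atom: C8 bears the ketone oxygen O6, C3 stands between C8 and the ketene carbon C9, C3 is double-bonded to C9, and C9 carries O2. In cyclobutanone, C5 is double-bonded to O7. Two bonds form. O6-C5 joins the ketone oxygen to the carbonyl carbon of cyclobutanone, and C9-O7 joins the ketene carbon to the oxygen of cyclobutanone. Inside the oxoketene, O6-C8 drops to a single bond, C8-C3 rises to a double bond and C3-C9 drops to a single bond. In the cyclobutanone part, C5-O7 drops to a single bond. The product has a six-membered ring made of O6, C8, C3, C9, O7 and C5. C5 belongs to this ring and to the four-membered ring, and it is bonded to two oxygens and two methylenes. The methyl group and the pyridyl ring stand on the two ends of the C8-C3 double bond, and C9 is now an ester carbonyl carbon.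

Every barrier here is an electronic energy at B3LYP-D3(BJ)/def2-SVP; the zero of every barrier is the separated molecules; the structures are the gas-phase ones throughout, and a solvent model is laid on them in single-point calculations. This step has a barrier of 3.5 kcal/mol in the gas phase and one of 6.3 kcal/mol in a conductor-like polarizable continuum model of acetonitrile: the change of medium shifts the barrier by +2.8 kcal/mol. In the class as counted, 86 steps, the shift of the barrier has +2.6 kcal/mol as its median and +1.2 kcal/mol to +3.4 kcal/mol as the span of eight in ten; this step is one of the counted; it lies within that span. For a further step that belongs to this class, to get the barrier in the conductor-like model of acetonitrile, add 2.6 kcal/mol to the one in the gas phase, the margin being 1.4 kcal/mol, the farthest that the span runs from its median; the margin is on the shift alone, not on how true the continuum model is; at 1.4 kcal/mol the margin is over half of the median's 2.6 kcal/mol: the rule says which way the barrier shifts rather than how far. Worked through for this step, 3.5 kcal/mol plus 2.6 kcal/mol equals 6.1 kcal/mol, while the conductor-like model of acetonitrile gives 6.3 kcal/mol, so that 0.2 kcal/mol lies between the two, inside the margin; without the 2.6 kcal/mol of the rule the gap is 2.8 kcal/mol.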